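The forecaster could see the two drawn structures, the list of bonds that change, the level and the medium; it could see no number of the calculation. The reactant is `C=[C:5]=[CH:7][C:6](=O)[C@@H:8](C)O` and the product is `C=[C:5]([CH:7]=[C:6]=O)[C@@H:8](C)O`. In the reactant the carbinol carbon C8, which bears a methyl group and a hydroxyl group, is bonded to the carbonyl carbon C6. In the product C8 is bonded to C5, the central carbon of the reactant's allene unit. Between the two pictures C8-C5 forms and C8-C6 breaks. C7 is bonded to both C6 and C5 on either side, so the four reacting atoms C8, C6, C7 and C5 make up a ring of four atoms at the transition state.

The forecaster reasoned that a saturated carbon bridging two carbons at once would be costly to move. It reasoned that the old sigma bond would be given up before the new one could repay it, and that the bridge would demand awkward angles at the two carbons it spans. The forecaster thought that the methyl and hydroxyl groups would help the migrating centre only slightly. It thought that the carbonyl oxygen could take up some electron density, which should reduce the cost somewhat. The barrier was expected to exceed that of polar steps of this kind. The forecaster judged the two sides to be close in stability, so it expected a central transition state. It expected the migrating carbon to stand about equally distant from its two partners, and it reasoned that the breaking bond should be the slightly longer of the two since it would have to stretch before the new bond builds.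

For the geometry the calculation gives C8-C5 at 2.27 Å and C8-C6 at 2.17 Å at the transition state. The forecaster's guess that the breaking bond would be the longer of the two does not hold. On the meaning of the electronic measures: the charges are IAO charges and the bond orders are of Wiberg's kind, in the IAO basis, at B3LYP-D3(BJ)/def2-SVP on the data set's geometries. At the saddle point the calculation finds a C8-C5 bond order of 0.33 at the transition state and a C8-C6 bond order of 0.35. On each bond's share of its change: C8-C5 stands at 34% of its change in bond order, and C8-C6 stands at 62% of its change in bond order. On the pair as a whole: on average the two forming and breaking bonds stand at 48% of their change in bond order. The two ring bonds at C7 show a C6-C7 bond order of 1.38 and a C7-C5 bond order of 1.39.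

The question of height needs a convention: what follows is electronic energy at B3LYP-D3/TZVP in the gas phase wherever nothing else is named, with each barrier counted from the reactant as the data set optimised it on its own. The energies are the RGD1 data set's own, at B3LYP-D3/TZVP; the set assigned the saddle point to this reaction with a trained classifier and reports no path followed from it at a DFT level; bond orders and charges are ours, at B3LYP-D3(BJ)/def2-SVP on the data set's geometries. For the forward direction the calculation gives a barrier in electronic energy at B3LYP-D3/TZVP in the gas phase (above the reactant as the data set optimised it on its own) that comes to 71.3 kcal/mol. The balance between the two sides is a -5.7 kcal/mol reaction energy in electronic energy at B3LYP-D3/TZVP in the gas phase (between the molecules of the two sides, each as the data set optimised it on its own). At this level the step is more downhill than the forecaster expected when it judged the two sides close in stability. For the way back the calculation gives a 77.0 kcal/mol reverse barrier in electronic energy at B3LYP-D3/TZVP in the gas phase (above the product as the data set optimised it on its own).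

On the barrier: the blind forecast of 40.0 kcal/mol for the barrier in electronic energy at B3LYP-D3/TZVP in the gas phase (above the reactant as the data set optimised it on its own) was 31.3 kcal/mol too low. On the forming bond: the blind forecast of 2.05 Å for C8-C5 at the transition state was 0.22 Å too short. On the breaking bond: the forecast of 2.12 Å for C8-C6 was 0.05 Å too short, which counts as a hit. On the position of the saddle point: the blind forecast that the transition state would be central holds: the transition state is central.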